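What could the forecaster see? Only the drawn structures, the list of bonds that change, and the question. No energy, no length, no charge. I start from the same place.

I name the molecules before anything else: partner A is `[CH2-:5]/[N+:3](C)=[CH:8]\C#N`, which bears N3, C5 and C8, and partner B is `C[C:6]#[C:2]C#N`, which bears C2 and C6. I read partner A as drawn. N3 carries a methyl group and a formal positive charge. C5 is a methylene end with a formal negative charge. C8 bears one hydrogen and a cyano group. I read partner B as drawn. C6 bears a methyl group. C2 bears a cyano group. A triple bond joins them.

Now the product, `C[C:6]1=[C:2](C#N)[CH2:5][N:3](C)[C@@H:8]1C#N`. It holds a five-membered ring. C8-C6 forms. C5-C2 forms. The triple bond of partner B is drawn as a double bond in the ring, and the N3-C8 double bond of partner A is drawn as a single bond. That is all the drawing tells me.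

Now the forecast. The forecaster reasoned that the methylene end C5 carries the negative charge in the open and has nothing attached to get in the way. It mistakenly thought that C2 would be the spot of the alkyne that takes an attack most readily, since C2 carries the cyano group; that group in fact makes the far carbon, C6, the electrophilic one. The forecaster concluded that the contact of C5 with C2 should be the tighter of the two at the saddle point. For the other pair, the forecaster argued that the cyano group on C8 would spread the charge out. It reasoned that the methyl group on C6 would hold that contact back as well, so C8-C6 should be the wider gap. On the energy, the forecaster judged that such a dipole should react readily with this alkyne. It thought that the cyano group on the ylide carbon would damp the dipole, and that an alkyne would bend with some reluctance. The forecaster inferred that a real climb would therefore remain. It expected a strong release of heat and long forming bonds, so it expected an early transition state.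

I turn to the calculation, one item at a time. I take the shape of the path as my starting point: the path has a single stage.

Then the geometry of the saddle point. I go to the cyano-bearing end of partner A, where the optimised structure has C8-C6 measuring 2.38 Å at the transition state. On that distance, the forecast of 2.40 Å for C8-C6 was 0.02 Å too long, which counts as a hit.

The methylene end comes next. There I find C5-C2 measuring 2.43 Å. The forecast of 2.20 Å for C5-C2 was 0.23 Å too short. Side by side, C8-C6 at the transition state, 2.38 Å, is shorter than C5-C2, 2.43 Å.

How far have the bonds come? I need a convention here: charges are IAO charges and bond orders are Wiberg bond orders in the IAO basis, at B3LYP-D3(BJ)/def2-SVP. With that fixed, C8-C6 stands at 25% of its change in bond order at the transition state, and C5-C2 stands at 21% of its change in bond order. The computed average is this: on average the two forming bonds stand at 23% of their change in bond order. Where on the path does that put the saddle point? The blind forecast that the transition state would be early holds: the transition state is early.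

I check the flow of charge between the two molecules. In the calculation, partner A has given up 0.18 e of charge at the transition state. The frontier orbitals go with this look at the partners: the gap from the HOMO of partner B to the LUMO of partner A at B3LYP-D3(BJ)/def2-SVP, 6.6 eV, is larger than the gap from the HOMO of partner A to the LUMO of partner B at B3LYP-D3(BJ)/def2-SVP, 4.0 eV.

What does it cost to bend the two molecules into shape? An energy needs its convention before I quote any: what follows is enthalpy at ωB97M-V/def2-TZVP on geometries from B3LYP-D3(BJ)/def2-SVP in the gas phase wherever nothing else is named, with each barrier counted from the separated molecules. For the bending itself, the electronic distortion energy of partner A at B3LYP-D3(BJ)/def2-SVP in the gas phase, 7.5 kcal/mol, is smaller than that of partner B, 9.5 kcal/mol. Set against this stands an electronic interaction energy of -18.1 kcal/mol between the two distorted partners at the transition state at B3LYP-D3(BJ)/def2-SVP in the gas phase.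

I also want the heat of the whole step. The computed result is a -73.6 kcal/mol reaction energy in enthalpy between the separate, relaxed molecules of the two sides at ωB97M-V/def2-TZVP//B3LYP-D3(BJ)/def2-SVP in the gas phase.

How does a surrounding medium act on the climb? For the polar case, going from the gas phase to the SMD (solvation model based on density) continuum model of acetonitrile at B3LYP-D3(BJ)/def2-SVP, in electronic energy, raises the barrier, counted from the separated molecules, by 1.8 kcal/mol.

Now the climb itself. I glance at one other functional, which yields a barrier of 2.3 kcal/mol in enthalpy above the separated molecules at M06-2X/def2-TZVP//B3LYP-D3(BJ)/def2-SVP in the gas phase. The reference method arrives at a barrier of 1.8 kcal/mol in enthalpy above the separated molecules at ωB97M-V/def2-TZVP//B3LYP-D3(BJ)/def2-SVP in the gas phase. As to that height, the blind forecast of 9.0 kcal/mol for the barrier in enthalpy above the separated molecules at ωB97M-V/def2-TZVP//B3LYP-D3(BJ)/def2-SVP in the gas phase was 7.2 kcal/mol too high.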